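We start from what the drawing gives us: `CC(=O)c1ccc([S@:5](=O)[O:7][CH2:3][C:9](Cl)=[CH2:4])cc1>>CC(=O)c1ccc([S:5](=O)([CH2:4][C:9](Cl)=[CH2:3])=[O:7])cc1`. On the left, sulfur S5 carries an oxo oxygen, an aryl ring with an acetyl group para to it, and O7. O7 links S5 to the methylene carbon C3, C3 is bound to C9, C9 bears the chlorine, and C9 is double-bonded to the terminal methylene carbon C4. On the right, C4 is bound to S5, O7 is a second oxo oxygen on S5, and the double bond joins C9 to C3. C4-S5 forms and C3-O7 breaks. In the drawing, C9-C3 rises to a double bond, C4-C9 drops to a single bond, and O7-S5 rises to a double bond. As drawn, from left to right, this step is a [2,3] rearrangement of an allyl sulfinate to an allyl sulfone. At the transition state the reacting atoms form a ring of five atoms.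

We have one saddle point on the board. How high is it? Which number do we mean when we say "the barrier"? How far does that number move from one kind of energy to the next, and from where do we count it?

We fix our terms: what follows is electronic energy at ωB97M-V/def2-TZVP on geometries from B3LYP-D3(BJ)/def2-SVP in the gas phase, with each barrier counted from the reactant at its lowest located minimum, wherever nothing else is named. On that footing, our step has a 37.8 kcal/mol barrier above the reactant at its lowest located minimum, in electronic energy at ωB97M-V/def2-TZVP//B3LYP-D3(BJ)/def2-SVP in the gas phase.

Now we walk through the kinds of energy, one at a time. Zero-point motion enters next, and the saddle point stands at a 36.6 kcal/mol barrier above the reactant at its lowest located minimum, in electronic energy with zero-point energy at ωB97M-V/def2-TZVP//B3LYP-D3(BJ)/def2-SVP in the gas phase. At B3LYP-D3(BJ)/def2-SVP in the gas phase, electronic energy with zero-point energy in place of electronic energy lowers the barrier, counted from the reactant at its lowest located minimum, by 1.2 kcal/mol.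

Enthalpy is our next stop. The enthalpy of activation is the enthalpy of the transition state minus that of the reactant. Our step shows a 36.4 kcal/mol barrier above the reactant at its lowest located minimum, in enthalpy at ωB97M-V/def2-TZVP//B3LYP-D3(BJ)/def2-SVP in the gas phase. At B3LYP-D3(BJ)/def2-SVP in the gas phase, enthalpy in place of electronic energy lowers the barrier, counted from the reactant at its lowest located minimum, by 1.4 kcal/mol.

Free energy comes next, and the calculation places the saddle point at a 37.2 kcal/mol barrier above the reactant at its lowest located minimum, in free energy (harmonic, 1 atm) at ωB97M-V/def2-TZVP//B3LYP-D3(BJ)/def2-SVP in the gas phase. At B3LYP-D3(BJ)/def2-SVP in the gas phase, free energy (harmonic, 1 atm) in place of electronic energy moves the barrier, counted from the reactant at its lowest located minimum, by 0.6 kcal/mol: the two values count as about the same. The treatment of low modes is the next choice on our list, and with it we write a 36.9 kcal/mol barrier above the reactant at its lowest located minimum, in free energy (low modes after Grimme, 1 atm) at ωB97M-V/def2-TZVP//B3LYP-D3(BJ)/def2-SVP in the gas phase.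

What of the standard state? The harmonic treatment gives a 37.2 kcal/mol barrier above the reactant at its lowest located minimum, in free energy (harmonic, 1 M) at ωB97M-V/def2-TZVP//B3LYP-D3(BJ)/def2-SVP in the gas phase. The treatment of low modes gives a 36.9 kcal/mol barrier above the reactant at its lowest located minimum, in free energy (low modes after Grimme, 1 M) at ωB97M-V/def2-TZVP//B3LYP-D3(BJ)/def2-SVP in the gas phase.

From where do we count? We have one reactant here, with two minima to count from: its lowest minimum, which we have used so far, and the minimum at the reactant end of the path. Counting from that second minimum, we write a 36.0 kcal/mol barrier above the minimum at the reactant end of the path, in electronic energy at ωB97M-V/def2-TZVP//B3LYP-D3(BJ)/def2-SVP in the gas phase.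

Where does the step lead? The path has a reaction energy that comes to -11.6 kcal/mol between the minima at the two ends of the path, in electronic energy at ωB97M-V/def2-TZVP//B3LYP-D3(BJ)/def2-SVP in the gas phase. The path also has a reaction energy that comes to 2.6 kcal/mol between the minima at the two ends of the path, in electronic energy at B3LYP-D3(BJ)/def2-SVP in the gas phase.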